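Start from the drawing: `CC(=O)[N-:9]/[N+:5](C)=[N:4]/C.C/[CH:2]=[CH:3]/CC#N>>CC(=O)[N:9]1[N:5](C)[N:4](C)[C@H:2](C)[C@H:3]1CC#N`. The end nitrogen N9 carries an acetyl group, the middle nitrogen N5 a methyl group, and N4 another methyl group. On the alkene, C2 bears a methyl group and C3 a cyanomethyl group. The step drawn here, read from left to right, is a 1,3-dipolar cycloaddition of an azimine to an alkene. Reading the two sides against each other, N4-C2 and N9-C3 are the two new bonds, while C2-C3 drops to a single bond and N4-N5 drops to a single bond.

At the saddle point of this step the reacting atoms form a ring of five atoms, and the saddle point is the endo one, with methyl as the reference group. It and the minima on both sides were optimised at B3LYP-D3(BJ)/def2-SVP in the gas phase; every other level here is a single point on those structures. What has to be known? How high is the barrier? What becomes of that number at other levels, with the structures left as they are? Which way does each shift go?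

Barriers are counted from the separated molecules; unless something else is named they are given in electronic energy, in the gas phase, at B3LYP-D3(BJ)/def2-SVP.

The shifts are the thing to ask for before any barrier is named. Begin with a swap of basis set alone: what does B3LYP-D3(BJ)/6-31G(d) do to the number? Going from B3LYP-D3(BJ)/def2-SVP to B3LYP-D3(BJ)/6-31G(d)//B3LYP-D3(BJ)/def2-SVP, in electronic energy in the gas phase, moves the barrier, counted from the separated molecules, by 0.3 kcal/mol, which counts as about the same. What then of B3LYP/6-31G(d), the same basis set with the suffix gone? Going from B3LYP-D3(BJ)/def2-SVP to B3LYP/6-31G(d)//B3LYP-D3(BJ)/def2-SVP, in electronic energy in the gas phase, raises the barrier, counted from the separated molecules, by 11.2 kcal/mol. One level remains, with another name and another basis set: what of M06-2X/def2-TZVP? Going from B3LYP-D3(BJ)/def2-SVP to M06-2X/def2-TZVP//B3LYP-D3(BJ)/def2-SVP, in electronic energy in the gas phase, raises the barrier, counted from the separated molecules, by 8.4 kcal/mol.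

A shift is a difference, so the barriers themselves are still owed. In the calculation, the starting point is a 6.7 kcal/mol barrier in electronic energy above the separated molecules at B3LYP-D3(BJ)/def2-SVP in the gas phase. In the same order of levels, next comes a 7.0 kcal/mol barrier in electronic energy above the separated molecules at B3LYP-D3(BJ)/6-31G(d)//B3LYP-D3(BJ)/def2-SVP in the gas phase. Then stands a 17.8 kcal/mol barrier in electronic energy above the separated molecules at B3LYP/6-31G(d)//B3LYP-D3(BJ)/def2-SVP in the gas phase. The last of the four is a 15.0 kcal/mol barrier in electronic energy above the separated molecules at M06-2X/def2-TZVP//B3LYP-D3(BJ)/def2-SVP in the gas phase.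

What remains to be asked is the energy between the two sides of the step, level by level. The account opens with a reaction energy in electronic energy between the separate, relaxed molecules of the two sides at B3LYP-D3(BJ)/def2-SVP in the gas phase that comes to -48.5 kcal/mol. With the next level comes a reaction energy in electronic energy between the separate, relaxed molecules of the two sides at B3LYP-D3(BJ)/6-31G(d)//B3LYP-D3(BJ)/def2-SVP in the gas phase that comes to -46.8 kcal/mol. After that stands a reaction energy in electronic energy between the separate, relaxed molecules of the two sides at B3LYP/6-31G(d)//B3LYP-D3(BJ)/def2-SVP in the gas phase that comes to -35.0 kcal/mol. The last entry is a reaction energy in electronic energy between the separate, relaxed molecules of the two sides at M06-2X/def2-TZVP//B3LYP-D3(BJ)/def2-SVP in the gas phase that comes to -46.9 kcal/mol.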